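`C[CH:1]=[CH2:2].C#C[C:6](=[O:7])[OH:5]`

Bonds to keep straight for this step: C2-H5 forms, C1-O7 forms, and O5-H5 breaks. The players are the alkene `C=CC` and the acid `C#CC(=O)O`, with labels `C[CH:1]=[CH2:2]` and `C#C[C:6](=[O:7])[OH:5]`. The product is the ester `C#C[C:6]([O:7][CH:1](C)[CH3:2])=[O:5]`.

Reading the drawn structures: H5 starts on the hydroxyl oxygen O5 and ends on the terminal methylene carbon C2. The carbonyl oxygen O7 ends up bonded to C1, the alkene carbon that carries the methyl group. Within the acid group the two oxygens swap roles. C6-O7 drops to a single bond and C6-O5 rises to a double bond. C1-C2 drops to a single bond. The alkyne end of the acid is untouched.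

At the saddle point the reacting atoms C1, C2, H5, O5, C6 and O7 form a ring of six atoms. The geometries of the saddle point and of the minima on both sides were optimised at B3LYP-D3(BJ)/def2-SVP; every other level is a single point on those structures.

Questions for later use. How high is the barrier at the level of the geometries? What do the two other levels give for it? By how much does each differ from the geometries' own level?

Convention before any energy: unless something else is named, an energy here is an electronic energy at B3LYP-D3(BJ)/def2-SVP in the gas phase, and a barrier is counted from the separated molecules.

For the barriers, keeping the structures of the saddle point and of the minima on both sides as B3LYP-D3(BJ)/def2-SVP gave them, the barrier in electronic energy above the separated molecules in the gas phase is 20.8 kcal/mol at B3LYP-D3(BJ)/def2-SVP, 29.3 kcal/mol at M06-2X/def2-TZVP and 27.2 kcal/mol at ωB97M-V/def2-TZVP.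

Now the differences against the geometries' own level, in the same order. For the one, going from B3LYP-D3(BJ)/def2-SVP to M06-2X/def2-TZVP//B3LYP-D3(BJ)/def2-SVP, in electronic energy in the gas phase, raises the barrier, counted from the separated molecules, by 8.4 kcal/mol. For the other, going from B3LYP-D3(BJ)/def2-SVP to ωB97M-V/def2-TZVP//B3LYP-D3(BJ)/def2-SVP, in electronic energy in the gas phase, raises the barrier, counted from the separated molecules, by 6.4 kcal/mol.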